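`[Au+:3]<-1(<-[P:4](C2CCCCC2)(c2c(cccc2)-c2c(OC)cccc2OC)C2CCCCC2)<-[C:1](c2cc(SCc3cc(cc(Br)c3)Br)ccc2[NH2:2])#[C:5]1C`

Gold keeps its phosphine at P4 on both sides, the methyl stays on C5, and the dibromobenzyl sulfide arm stays on the aniline ring. N2 keeps its hydrogens too. Here is the step: `[Au+:3]<-1(<-[P:4](C2CCCCC2)(c2c(cccc2)-c2c(OC)cccc2OC)C2CCCCC2)<-[C:1](c2cc(SCc3cc(cc(Br)c3)Br)ccc2[NH2:2])#[C:5]1C>>[Au:3](<-[P:4](c1c(-c2c(cccc2OC)OC)cccc1)(C1CCCCC1)C1CCCCC1)[C:1]1c2cc(SCc3cc(cc(Br)c3)Br)ccc2[NH2+:2][C:5]=1C`. The neural network potential OrbMol v2 supplied both energies and geometries. An arrow in the drawing marks a ligand atom that lends electrons to the metal, and neighbouring carbons with arrows are held side-on as one unit. In the starting complex Au3 bears a dimethoxybiphenylyl dicyclohexylphosphine. I also read the alkyne C1-C5 on Au3, with the aniline ring on C1. What happens here is the closure of a five-membered ring by a neighbouring heteroatom on a gold-bound alkyne. As drawn, C5-N2 forms while Au3-C5 breaks. In the end drawing, N2 sits in a new ring with C1, C5 and the aniline carbons, and it carries the charge. Au3 stays on C1. The whole holds a single positive charge, with no counterion.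

The forecaster saw the drawing, the kind of step, the method and a note on the starting form, but no number. The forecaster reasoned that the electron-rich phosphine pushed density onto gold, leaving the alkyne only moderately electrophilic while stabilising the vinyl-gold bond to come at C1. It saw the cyclohexyl groups and the dimethoxyphenyl ring crowding gold without blocking N2, and it gave the remote sulfur substituent little weight. It took N2 for a weak nucleophile, tempered by its conjugation with the ring, and noted that the methyl gave C5 some support for positive charge. It placed the main cost in geometry, as the alkyne had to bend strongly and gold had to slip toward C1, and it settled on a moderate barrier. It pictured the end as a strongly acidic ring ammonium with nothing around to stabilise it, yet with a carbon-nitrogen sigma bond and a firm gold-carbon sigma bond gained, and it called the step mildly downhill. It drew the saddle point as early to central, with gold already largely slipped away from C5.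

Now the calculation. I start with the forming ring. C5-N2 runs from 2.25 Å at the saddle to 1.52 Å at the end. The guess for C5-N2 at the saddle point, 2.05 Å, was 0.20 Å too short. At the transition state C1-C5 is 1.26 Å; it is 1.23 Å at the start and 1.33 Å at the end. At the start the angle Au3-C1-C5 is 71°, at the saddle point 102°, at the end 122°. Then gold. Au3-C5 reads 2.68 Å in the transition state, against 2.25 Å at the start and 3.00 Å at the end. The guess for Au3-C5 in the transition state, 2.80 Å, proved 0.12 Å too long. Au3-C1 measures 2.12 Å at the saddle point, against 2.32 Å at the start and 2.07 Å at the end. Au3-P4 comes to 2.31 Å at the saddle, against 2.32 Å at the start and 2.32 Å at the end. The angle P4-Au3-C1 is 169° at the saddle point and 168° at the end.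

Then the energy. OrbMol v2 was fitted to ωB97M-V/def2-TZVPD, and a small network taught at that level on like steps corrected the electronic energies. Zero-point energy is left out of the electronic energies. Barriers are counted from the starting form, in gas-phase electronic energy, unless noted. The step faces a barrier of 13.9 kcal/mol in electronic energy. The barrier belongs to a single starting conformer. The guess for the barrier in electronic energy, 13.0 kcal/mol, proved 0.9 kcal/mol too low. The second minimum sits 4.5 kcal/mol below the first in electronic energy. For the end minus the start in electronic energy the guess came to -5.0 kcal/mol, 0.5 kcal/mol too low. That leaves 18.4 kcal/mol in electronic energy for the reverse step. I also take a free energy barrier of 15.3 kcal/mol at 298 K and one atmosphere (low modes after Grimme). Thermal terms stem from the uncorrected potential. In free energy at 298 K, the end minus the start is 0.2 kcal/mol. The other steps of the cycle were left out.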